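`C/[N:4]=[C:3](\C)C[N:7]=[C:2]=O`

Two bonds have to be made here, and no bond is broken outright. C3-N7 forms and N4-C2 forms; in the drawn structures C3-N4 drops to a single bond and N7-C2 drops to a single bond. The starting molecule `C/[N:4]=[C:3](\C)C[N:7]=[C:2]=O` carries an imine, C3 and N4, and an isocyanate, N7 and C2, joined through one methylene group. The product `C[N:4]1[C:2](=O)[N:7]2C[C@@:3]21C` is bicyclic, and C3 and N7 are shared by both of its rings. At the saddle point the reacting atoms C2, N7, C3 and N4 form a ring of four atoms.

What has to be known before any height is quoted? Where the geometries come from, and what kind of number is meant. The saddle point and the minima on both sides of it were optimised at B3LYP-D3(BJ)/def2-SVP; every other level named below is a single point on those structures. As for the convention, what follows is electronic energy at B3LYP-D3(BJ)/def2-SVP in the gas phase wherever nothing else is named, with each barrier counted from the minimum at the reactant end of the path.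

How high is the climb, and how does the number move when the level is changed? Taking the levels by name, on the geometries optimised at B3LYP-D3(BJ)/def2-SVP, the saddle point's and those of the minima on both sides, the barrier in electronic energy above the minimum at the reactant end of the path in the gas phase comes to 46.5 kcal/mol at B3LYP-D3(BJ)/def2-SVP, 46.9 kcal/mol at B3LYP/def2-SVP, 46.4 kcal/mol at M06-2X/def2-TZVP and 44.3 kcal/mol at ωB97M-V/def2-TZVP.

What does the product cost against the reactant? The geometry's own level yields a 29.7 kcal/mol reaction energy in electronic energy between the minima at the two ends of the path at B3LYP-D3(BJ)/def2-SVP in the gas phase. Next in the list stands a 29.5 kcal/mol reaction energy in electronic energy between the minima at the two ends of the path at B3LYP/def2-SVP//B3LYP-D3(BJ)/def2-SVP in the gas phase. Then comes a 25.4 kcal/mol reaction energy in electronic energy between the minima at the two ends of the path at M06-2X/def2-TZVP//B3LYP-D3(BJ)/def2-SVP in the gas phase. The remaining entry is a 24.9 kcal/mol reaction energy in electronic energy between the minima at the two ends of the path at ωB97M-V/def2-TZVP//B3LYP-D3(BJ)/def2-SVP in the gas phase.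

Now the sceptic's real question: by what amount does each change of level shift the barrier against the geometry's own level? For this saddle point, in electronic energy in the gas phase, the change from B3LYP-D3(BJ)/def2-SVP to B3LYP/def2-SVP//B3LYP-D3(BJ)/def2-SVP moves the barrier, counted from the minimum at the reactant end of the path, by 0.3 kcal/mol, which counts as about the same. Going on in the same order, in electronic energy in the gas phase, the change from B3LYP-D3(BJ)/def2-SVP to M06-2X/def2-TZVP//B3LYP-D3(BJ)/def2-SVP moves the barrier, counted from the minimum at the reactant end of the path, by 0.2 kcal/mol, which counts as about the same. Finally, in electronic energy in the gas phase, the change from B3LYP-D3(BJ)/def2-SVP to ωB97M-V/def2-TZVP//B3LYP-D3(BJ)/def2-SVP lowers the barrier, counted from the minimum at the reactant end of the path, by 2.2 kcal/mol.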